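In `CC(=O)[N-:3]/[N+:7](C)=[N:6]/C.COC(=O)C[C:2]#[CH:8]>>COC(=O)C[C:2]1=[CH:8][N:6](C)[N:7](C)[N:3]1C(C)=O`, the acetyl group stands on N3, which bears the formal negative charge, while N7 carries a methyl group and the formal positive charge, and N6 carries the second methyl group. On the other partner, C8 is the terminal alkyne carbon and bears one hydrogen, and C2 is bonded to a methylene group that leads to the methyl ester. As drawn, from left to right, this step is a 1,3-dipolar cycloaddition of an azimine to an alkyne. N6-C8 forms and N3-C2 forms, and N6-N7 drops to a single bond. The drawn product contains a five-membered ring with a carbon-carbon double bond.

The forecaster reasoned that an azimine was richer in electrons than an azide, with a high-lying occupied orbital and a small gap to the empty orbital of the alkyne. It expected a barrier clearly below that of the corresponding azide cycloaddition. The forecaster thought that the acetyl group on N3 would temper this effect. It also expected the remote ester to activate the alkyne only weakly. For the overall energy change, the forecaster reasoned that two carbon-nitrogen sigma bonds would replace two pi bonds. It expected a driving force smaller than that of triazole formation. The loss of the charge separation in the dipole should add to that driving force.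

What follows is electronic energy at ωB97M-V/def2-TZVP on geometries from B3LYP-D3(BJ)/def2-SVP in the gas phase wherever nothing else is named, with each barrier counted from the separated molecules. The climb to the saddle point comes first. On the geometries optimised at B3LYP-D3(BJ)/def2-SVP, the saddle point's and those of the minima on both sides, the barrier in electronic energy above the separated molecules in the gas phase comes to 5.0 kcal/mol at B3LYP-D3(BJ)/def2-SVP, 4.2 kcal/mol at PBE0-D3(BJ)/def2-SVP, 9.9 kcal/mol at PBE0-D3(BJ)/def2-TZVP and 13.0 kcal/mol at ωB97M-V/def2-TZVP. The blind forecast of 14.0 kcal/mol for the barrier in electronic energy above the separated molecules at ωB97M-V/def2-TZVP//B3LYP-D3(BJ)/def2-SVP in the gas phase was 1.0 kcal/mol too high, which counts as a hit. Two comparisons refer back to the level of the geometries. Set against B3LYP-D3(BJ)/def2-SVP, PBE0-D3(BJ)/def2-SVP//B3LYP-D3(BJ)/def2-SVP moves the barrier, counted from the separated molecules, by 0.8 kcal/mol, which counts as about the same, both in electronic energy in the gas phase. In the second comparison, set against B3LYP-D3(BJ)/def2-SVP, PBE0-D3(BJ)/def2-TZVP//B3LYP-D3(BJ)/def2-SVP raises the barrier, counted from the separated molecules, by 4.9 kcal/mol, both in electronic energy in the gas phase.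

Where the step leads comes last. The path ends with a -42.8 kcal/mol reaction energy in electronic energy between the minima at the two ends of the path at ωB97M-V/def2-TZVP//B3LYP-D3(BJ)/def2-SVP in the gas phase. The same path also carries a -41.9 kcal/mol reaction energy in electronic energy between the minima at the two ends of the path at B3LYP-D3(BJ)/def2-SVP in the gas phase. The two sides of the reaction have a -68.5 kcal/mol reaction energy in electronic energy between the separate, relaxed molecules of the two sides at ωB97M-V/def2-TZVP//B3LYP-D3(BJ)/def2-SVP in the gas phase. The blind forecast of -40.0 kcal/mol for the reaction energy in electronic energy between the separate, relaxed molecules of the two sides at ωB97M-V/def2-TZVP//B3LYP-D3(BJ)/def2-SVP in the gas phase was 28.5 kcal/mol too high.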